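In `C1CC1[C:8]([CH2:3][CH2:7][CH:9]=[CH2:4])=[CH2:2]` a chain of six carbons, C2, C8, C3, C7, C9 and C4, carries a double bond at each end, and a cyclopropyl ring sits on C8, an inner carbon of one three-carbon unit. C2, C3, C7 and C4 are methylene groups, and C9 bears one hydrogen. In the step `C1CC1[C:8]([CH2:3][CH2:7][CH:9]=[CH2:4])=[CH2:2]>>C1CC1[C:8](=[CH2:3])[CH2:2][CH2:4][CH:9]=[CH2:7]` the bond C4-C2 forms and the bond C7-C3 breaks. C3-C8 rises to a double bond and C9-C7 rises to a double bond. C8-C2 drops to a single bond and C4-C9 drops to a single bond. The reacting atoms form a ring of six atoms at the transition state, in a chair shape. Written without labels, the product `C=CCCC(=C)C1CC1` is the same compound as the reactant.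

The forecaster reasoned that a rearrangement returning the starting compound should have a reaction energy of essentially nothing. For the barrier, the forecaster assumed the typical value of an unsubstituted diene passing through a chair. It reasoned that C8 would stay trigonal throughout, so the cyclopropyl ring would be carried along without being a terminus. The forecaster thought that the bent bonds of the small ring could stabilise the delocalised character at the central carbon, and it expected a small deduction from the parent value.

The convention comes next: what follows is electronic energy at ωB97M-V/def2-TZVP on geometries from B3LYP-D3(BJ)/def2-SVP in the gas phase wherever nothing else is named, with each barrier counted from the reactant at its lowest located minimum. For the saddle point the calculation gives a barrier of 37.5 kcal/mol in electronic energy above the reactant at its lowest located minimum at ωB97M-V/def2-TZVP//B3LYP-D3(BJ)/def2-SVP in the gas phase. On the height of the barrier, the blind forecast of 33.0 kcal/mol for the barrier in electronic energy above the reactant at its lowest located minimum at ωB97M-V/def2-TZVP//B3LYP-D3(BJ)/def2-SVP in the gas phase came out 4.5 kcal/mol too low. The calculation also gives a reaction energy of -0.2 kcal/mol in electronic energy between the separate, relaxed molecules of the two sides at ωB97M-V/def2-TZVP//B3LYP-D3(BJ)/def2-SVP in the gas phase. On the balance of the two sides, the blind forecast of 0.0 kcal/mol for the reaction energy in electronic energy between the separate, relaxed molecules of the two sides at ωB97M-V/def2-TZVP//B3LYP-D3(BJ)/def2-SVP in the gas phase came out 0.2 kcal/mol too high, which counts as a hit.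

The same saddle point can be evaluated with other functionals: on this one geometry the barrier in electronic energy above the reactant at its lowest located minimum in the gas phase comes to 32.3 kcal/mol at B3LYP-D3(BJ)/def2-SVP, 34.5 kcal/mol at M06-2X/6-31G(d), 35.5 kcal/mol at M06-2X/def2-SVP, 33.0 kcal/mol at PBE0-D3(BJ)/def2-SVP and 37.5 kcal/mol at ωB97M-V/def2-TZVP. Against the level of the geometry itself, going from B3LYP-D3(BJ)/def2-SVP to M06-2X/6-31G(d)//B3LYP-D3(BJ)/def2-SVP, in electronic energy in the gas phase, raises the barrier by 2.2 kcal/mol. With the other basis set, going from B3LYP-D3(BJ)/def2-SVP to M06-2X/def2-SVP//B3LYP-D3(BJ)/def2-SVP, in electronic energy in the gas phase, raises the barrier by 3.2 kcal/mol. Finally, going from B3LYP-D3(BJ)/def2-SVP to PBE0-D3(BJ)/def2-SVP//B3LYP-D3(BJ)/def2-SVP, in electronic energy in the gas phase, moves the barrier by 0.7 kcal/mol, which counts as about the same.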